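`O=C[c:4]1[cH:1][cH:8]o[cH:5]1.C1CC1[CH:3]=[O:9]`

A formyl group on C4 of a furan ring and a cyclopropyl group on the aldehyde carbon C3 stand at or next to the reacting atoms in `O=C[c:4]1[cH:1][cH:8]o[cH:5]1.C1CC1[CH:3]=[O:9]>>O=C[C:4]1=[CH:1][C@@H:8]2O[C@H:5]1[O:9][C@@H:3]2C1CC1`. The step drawn here, read from left to right, is a hetero-Diels-Alder reaction of a diene with a heterodienophile. The diene is `O=C[c:4]1[cH:1][cH:8]o[cH:5]1`, a five-membered ring in which the ring oxygen joins C8 and C5. Going round from that oxygen, C5 bears a hydrogen and is bonded to C4, C4 bears the formyl group and is bonded to C1, and C1 and C8 each bear a hydrogen. The two ends of the diene are therefore C5 and C8; each bears a hydrogen, and the formyl group stands on C4, directly next to C5. The heterodienophile is `[O:9]=[CH:3]C1CC1`. Its reacting pair is C3 and O9, joined by a double bond, and C3 bears a hydrogen and the cyclopropyl group, a three-membered carbon ring that is unchanged in the product. Two bonds form: C8-C3, from one end of the diene to the aldehyde carbon, and C5-O9, from the other end to the aldehyde oxygen. C3-O9 drops to a single bond. In the furan ring, C8-C1 and C4-C5 each drop to a single bond, and C1-C4 rises to a double bond. At the saddle point the reacting atoms form a ring of six atoms, and the transition state is endo. The product, `O=C[C:4]1=[CH:1][C@@H:8]2O[C@H:5]1[O:9][C@@H:3]2C1CC1`, is bicyclic: C8 and C5 are linked three ways, by the ring oxygen, by the C1 and C4 unit, and by the C3 and O9 unit. C4 still bears the formyl group, and C5 now bears two oxygens. Electronic energies in the gas phase, barriers from the separated molecules; both levels on geometries from B3LYP-D3(BJ)/def2-SVP. 28.4 kcal/mol at B3LYP-D3(BJ)/def2-SVP, 31.4 kcal/mol at B3LYP-D3(BJ)/def2-TZVP: this step's barrier moves by +3.0 kcal/mol between the two. That move has a median of +3.9 kcal/mol in its class (638 steps computed alike) and runs from +3.0 kcal/mol to +4.9 kcal/mol in eight of ten: this step lies at the lower edge of that span. In eight of ten or more of these steps the class's median, added to the barrier at B3LYP-D3(BJ)/def2-SVP, gave the barrier at B3LYP-D3(BJ)/def2-TZVP to within 1.0 kcal/mol: on a next step of the class computed alike allow for that much. Tried on this step: 32.3 kcal/mol expected, 31.4 kcal/mol found at B3LYP-D3(BJ)/def2-TZVP: off by 0.9 kcal/mol, inside the allowance.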